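How high is the barrier of the step below, and how far does that number differ from level to level on a single set of optimised structures?

The reaction as drawn is `O=c1o[cH:2][cH:3][cH:1][cH:7]1.CC(=O)[C:6](C)=[CH2:4]>>CC(=O)[C@:6]1(C)[C@H:7]2C(=O)O[C@H:2]([CH:3]=[CH:1]2)[CH2:4]1`. In the ring of `O=c1[cH:7][cH:1][cH:3][cH:2]o1`, C7 sits next to the ring carbonyl carbon and C2 carries the ring oxygen, with C1 and C3 between them. In `[CH2:4]=[C:6](C)C(C)=O`, C6 bears a methyl group and an acetyl group, and C4 is a methylene end. The step drawn here, read from left to right, is a Diels-Alder reaction of a 2-pyrone with an alkene. Two bonds form, C7-C6 and C2-C4, and they close a new six-membered ring in the product. That product has a double bond at C1-C3, and C6-C4, C7-C1 and C3-C2 are single bonds.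

The saddle point of this step is s-cis: the oxygen of the carbonyl group on C6 lies on the same side of that group's bond to C6 as the double bond C6-C4. This saddle point and the minima on both sides were optimised at B3LYP-D3(BJ)/def2-SVP, and every other level here is a single point on those geometries. How high is the barrier at the level of the geometry? What do the other two levels give on the same geometries? And what reaction energy belongs to each level?

The setting, unless another is named: electronic energy, B3LYP-D3(BJ)/def2-SVP, the gas phase, with a barrier measured from the separated molecules. The level of the geometry itself yields a barrier of 11.6 kcal/mol at B3LYP-D3(BJ)/def2-SVP in the gas phase, in electronic energy, above the separated molecules. With another functional on the same basis set, single points on those geometries yield a barrier of 8.9 kcal/mol at PBE0-D3(BJ)/def2-SVP//B3LYP-D3(BJ)/def2-SVP in the gas phase, in electronic energy, above the separated molecules. The third level, with its own functional and basis set, comes to a barrier of 16.7 kcal/mol at ωB97X-D/6-311+G(d,p)//B3LYP-D3(BJ)/def2-SVP in the gas phase, in electronic energy, above the separated molecules.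

Now the reaction energies, in the same order. The level of the geometry assigns the step a -22.8 kcal/mol reaction energy at B3LYP-D3(BJ)/def2-SVP in the gas phase, in electronic energy, between the separate, relaxed molecules of the two sides. Single points with the same basis set, on the same geometries, assign it a -33.2 kcal/mol reaction energy at PBE0-D3(BJ)/def2-SVP//B3LYP-D3(BJ)/def2-SVP in the gas phase, in electronic energy, between the separate, relaxed molecules of the two sides. The third level assigns it a -27.5 kcal/mol reaction energy at ωB97X-D/6-311+G(d,p)//B3LYP-D3(BJ)/def2-SVP in the gas phase, in electronic energy, between the separate, relaxed molecules of the two sides.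

That leaves the shifts in the barrier against the level of the geometry. Going from B3LYP-D3(BJ)/def2-SVP to PBE0-D3(BJ)/def2-SVP//B3LYP-D3(BJ)/def2-SVP, in electronic energy in the gas phase, lowers the barrier, counted from the separated molecules, by 2.7 kcal/mol. For the third level, going from B3LYP-D3(BJ)/def2-SVP to ωB97X-D/6-311+G(d,p)//B3LYP-D3(BJ)/def2-SVP, in electronic energy in the gas phase, raises the barrier, counted from the separated molecules, by 5.1 kcal/mol.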